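The ring to watch in `N#CC[N:9]=[N+:4]=[N-:2].C1C[CH:7]=[C:8](C2OCCO2)C1>>N#CC[N:9]1[N:4]=[N:2][C@H:7]2CCC[C@@:8]12C1OCCO1` is the one of five atoms at the saddle point: N9, N4, N2, C7 and C8. The step drawn here, read from left to right, is a 1,3-dipolar cycloaddition of an azide to an alkene.

Start with the drawing. N9 is the azide nitrogen that carries the cyanomethyl group, N2 is the end nitrogen of the azide, and N4 stands between them. In the other molecule, C7 and C8 are the two carbons of the double bond in a five-membered carbon ring. C7 carries a hydrogen, and C8 carries the ring with two oxygens. Two bonds form: N9-C8 and N2-C7. C8-C7 drops to a single bond, and N9-N4 drops to a single bond. In the product, C7 still bears its hydrogen, and C8 bears none.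

As someone who has to plan around this step, I want two numbers: the height of the barrier and the energy of the whole step. What do they come to, and how far apart do the levels of theory put them?

The saddle point and the minima on both sides were optimised at B3LYP-D3(BJ)/def2-SVP in the gas phase, and each other level here is a single-point energy on those geometries. For the energies, unless something else is named, barriers are counted from the separated molecules and given in electronic energy, in the gas phase, at B3LYP-D3(BJ)/def2-SVP. For the height of the climb, the calculation gives a 5.5 kcal/mol barrier at B3LYP-D3(BJ)/def2-SVP in the gas phase, in electronic energy, above the separated molecules. For the whole step, it has a -39.7 kcal/mol reaction energy at B3LYP-D3(BJ)/def2-SVP in the gas phase, in electronic energy, between the separate, relaxed molecules of the two sides.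

Now take the level that keeps this basis set. What is the barrier there? The answer is a 9.8 kcal/mol barrier at ωB97X-D/def2-SVP//B3LYP-D3(BJ)/def2-SVP in the gas phase, in electronic energy, above the separated molecules. The whole step comes out as a -46.6 kcal/mol reaction energy at ωB97X-D/def2-SVP//B3LYP-D3(BJ)/def2-SVP in the gas phase, in electronic energy, between the separate, relaxed molecules of the two sides. Set against B3LYP-D3(BJ)/def2-SVP, ωB97X-D/def2-SVP//B3LYP-D3(BJ)/def2-SVP raises the barrier, counted from the separated molecules, by 4.3 kcal/mol; both barriers are in electronic energy in the gas phase.

The remaining two levels share one basis set with each other, and it differs from the one used so far. Take PBE0-D3(BJ)/def2-TZVP next. Its calculation yields an 11.3 kcal/mol barrier at PBE0-D3(BJ)/def2-TZVP//B3LYP-D3(BJ)/def2-SVP in the gas phase, in electronic energy, above the separated molecules. For the whole step, the figure is a -38.4 kcal/mol reaction energy at PBE0-D3(BJ)/def2-TZVP//B3LYP-D3(BJ)/def2-SVP in the gas phase, in electronic energy, between the separate, relaxed molecules of the two sides. Set against B3LYP-D3(BJ)/def2-SVP, PBE0-D3(BJ)/def2-TZVP//B3LYP-D3(BJ)/def2-SVP raises the barrier, counted from the separated molecules, by 5.8 kcal/mol; both barriers are in electronic energy in the gas phase.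

That leaves ωB97M-V/def2-TZVP. Here the computed climb is a 13.0 kcal/mol barrier at ωB97M-V/def2-TZVP//B3LYP-D3(BJ)/def2-SVP in the gas phase, in electronic energy, above the separated molecules. The whole step stands at a -40.5 kcal/mol reaction energy at ωB97M-V/def2-TZVP//B3LYP-D3(BJ)/def2-SVP in the gas phase, in electronic energy, between the separate, relaxed molecules of the two sides. Set against B3LYP-D3(BJ)/def2-SVP, ωB97M-V/def2-TZVP//B3LYP-D3(BJ)/def2-SVP raises the barrier, counted from the separated molecules, by 7.5 kcal/mol; both barriers are in electronic energy in the gas phase.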